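`CC(=O)[C@@]1(C)C[C@H:9]2[N:4]=[N:2][C@@H:6]1[CH:7]=[N:3]2>>CC(=O)[C@@]1(C)C[CH:9]=[N:3][CH:7]=[CH:6]1.[N:2]#[N:4]`

`C[C@@]1(S(C)(=O)=O)C[C@@H:9]2[N:4]=[N:2][C@H:6]1[CH:7]=[N:3]2>>C[C@@]1(S(C)(=O)=O)C[CH:9]=[N:3][CH:7]=[CH:6]1.[N:2]#[N:4]`

The two reactions drawn here belong to one class: read from left to right, each is a retro-Diels-Alder loss of dinitrogen from the bridged adduct of an azine and an alkene or allene.

A single group separates the two structures: the acetyl member carries an acetyl group where the methylsulfonyl member carries a methylsulfonyl group. In both, that group stands on a quaternary ring carbon that also bears a methyl group. Each reactant is a bridged bicycle, with two bridgehead carbons joined by three bridges of two atoms each. The bridgeheads are C6 and C9. One bridge is the nitrogen-nitrogen double bond N2-N4, a second is the carbon-nitrogen double bond C7-N3, and the third consists of the quaternary carbon and a methylene carbon. The quaternary carbon is bonded directly to C6 and reaches C9 through the methylene carbon, so the changed group sits on an atom next to a reacting atom and itself gains or loses no bond. In both reactions two bonds break, C6-N2 and N4-C9. N2-N4 rises to the triple bond of dinitrogen, C9-N3 rises to a double bond, N3-C7 drops to a single bond, and C6-C7 rises to a double bond. Each reaction gives dinitrogen and a six-membered ring of five carbons and one nitrogen, with the changed group still on its quaternary carbon.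

A barrier means, for both members, the height above the reactant at its lowest located minimum; gaps of 1.0 kcal/mol or less are left uncalled; the energies at both levels rest on the geometries optimised at B3LYP-D3(BJ)/def2-SVP; the kind of energy and the medium stay the same throughout: electronic energy, in the gas phase. At B3LYP-D3(BJ)/def2-SVP one finds a barrier of 7.7 kcal/mol for the acetyl member and of 10.2 kcal/mol for the methylsulfonyl member; the gap is 2.5 kcal/mol, and the lower barrier is the acetyl member's. The barriers at ωB97M-V/def2-TZVP are 11.0 kcal/mol for the acetyl member and 14.3 kcal/mol for the methylsulfonyl member, a gap of 3.3 kcal/mol with the acetyl member as the lower. The barriers move by +3.3 kcal/mol for the acetyl member and by +4.1 kcal/mol for the methylsulfonyl member between B3LYP-D3(BJ)/def2-SVP and ωB97M-V/def2-TZVP; with its sign, as the methylsulfonyl member's barrier less the acetyl member's, the gap reads +2.5 kcal/mol and then +3.3 kcal/mol: a move of 0.8 kcal/mol. Taking the counted pairs of the class together, 416 pairs of 385 reactions, 3.4 kcal/mol is the median size of a barrier's move and 0.2 kcal/mol that of a gap's; eight of ten gaps move by 0.4 kcal/mol or less; taken over the 71 pairs whose gap is called at B3LYP-D3(BJ)/def2-SVP: the same order at ωB97M-V/def2-TZVP in 56, the other order in none, too close to call in 15; this pair is among those counted. If a further pair of this class is in question, take the gap at B3LYP-D3(BJ)/def2-SVP as the estimate of the gap at ωB97M-V/def2-TZVP, usually to within 0.4 kcal/mol; a barrier by itself moves by 3.4 kcal/mol in the median, at least twice as far as a gap (0.2 kcal/mol); what is counted is what the change of level does to a pair's gap, not the error of either level. The gap of this pair moves by 0.8 kcal/mol, which lies beyond the 0.4 kcal/mol that covers eight cases of ten; and the order stands: the lower barrier is the acetyl member's at B3LYP-D3(BJ)/def2-SVP and at ωB97M-V/def2-TZVP.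

How often such an estimate holds was counted on some computed cases of the class; for further cases it may hold less often.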